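`C[CH:5]=[N+:8]=[N-:7].C=[C:1]=[NH:2]`

Two bonds have to be made in this step: N2-N7 forms and C5-C1 forms. No bond is broken outright. The partners are `C[CH:5]=[N+:8]=[N-:7]`, in which C5 carries a methyl group and a hydrogen and is joined through N8 to the terminal N7, and `C=[C:1]=[NH:2]`, in which C1 stands between a methylene end and N2, the nitrogen that carries a hydrogen. The product is `C=[C:1]1[NH:2][N:7]=[N:8][CH:5]1C`. As drawn, N2-C1 drops to a single bond and C5-N8 drops to a single bond, while the methylene end stays doubly bonded to C1 outside the new ring. At the saddle point the reacting atoms C1, N2, N7, N8 and C5 form a ring of five atoms. The saddle point and the minima on both sides of it were optimised at B3LYP-D3(BJ)/def2-SVP in the gas phase; each of the other levels discussed below enters as a single point on those structures.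

What the structures leave open is the height of the barrier, and a second matter beside it. How far does the number depend on the level at which it is quoted? Which way does each change of level act, and by how much? A convention is needed for this: what follows is electronic energy at B3LYP-D3(BJ)/def2-SVP in the gas phase wherever nothing else is named, with each barrier counted from the separated molecules.

The shifts are taken one level at a time, beginning with the level closest in name to that of the geometry. In the calculation, going from B3LYP-D3(BJ)/def2-SVP to B3LYP/def2-SVP//B3LYP-D3(BJ)/def2-SVP, in electronic energy in the gas phase, raises the barrier, counted from the separated molecules, by 5.6 kcal/mol. For the next level, going from B3LYP-D3(BJ)/def2-SVP to M06-2X/def2-TZVP//B3LYP-D3(BJ)/def2-SVP, in electronic energy in the gas phase, raises the barrier, counted from the separated molecules, by 3.9 kcal/mol. For the remaining one, going from B3LYP-D3(BJ)/def2-SVP to ωB97M-V/def2-TZVP//B3LYP-D3(BJ)/def2-SVP, in electronic energy in the gas phase, raises the barrier, counted from the separated molecules, by 2.6 kcal/mol.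

These statements concern one saddle point and four levels, and nothing beyond that is shown by them. The barriers themselves come in the same order of levels: with the saddle point and the minima on both sides kept as optimised at B3LYP-D3(BJ)/def2-SVP, the barrier in electronic energy above the separated molecules in the gas phase comes to 12.4 kcal/mol at B3LYP-D3(BJ)/def2-SVP, 18.1 kcal/mol at B3LYP/def2-SVP, 16.3 kcal/mol at M06-2X/def2-TZVP and 15.1 kcal/mol at ωB97M-V/def2-TZVP.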